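`C[N+:7]([BH-:5](c1ccco1)c1ccco1)=[CH2:3]`

One thing differs between the two reactions: the pair of groups on boron, B5. Two 2-furyl rings stand there in one member, and two cyclopropyl rings in the other. The 2-furyl group is a five-membered ring that holds one oxygen; the cyclopropyl group is a three-membered ring of carbon alone. The 2-furyl member is drawn as `C[N+:7]([BH-:5](c1ccco1)c1ccco1)=[CH2:3]>>C[N:7]([B:5](c1ccco1)c1ccco1)[CH3:3]`, and the cyclopropyl member as `C[N+:7]([BH-:5](C1CC1)C1CC1)=[CH2:3]>>C[N:7]([B:5](C1CC1)C1CC1)[CH3:3]`.

Everything else in the drawings is shared. B5 carries H5 and is joined to N7, and N7 is joined to C3 by a double bond. H5 has to pass from B5 to C3, two atoms linked through N7. B5-H5 breaks, H5-C3 forms and C3-N7 drops to a single bond, while the formal charges on N7 and B5 disappear. The varied groups therefore sit directly on an atom that loses a bond, and they touch neither C3 nor N7.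

What does this exchange on boron do to the barrier? Unless something else is named, an energy here is an electronic energy at ωB97M-V/def2-TZVP on geometries from B3LYP-D3(BJ)/def2-SVP in the gas phase, and a barrier is counted from the reactant at its lowest located minimum. In the calculation, from the 2-furyl member to the cyclopropyl member the barrier in electronic energy above the reactant at its lowest located minimum at ωB97M-V/def2-TZVP//B3LYP-D3(BJ)/def2-SVP in the gas phase goes down by 4.1 kcal/mol, from 32.5 kcal/mol to 28.4 kcal/mol.

What do the two saddle points look like, then? The bond orders are of Wiberg's kind, in the IAO basis, at B3LYP-D3(BJ)/def2-SVP. The groups stand on B5. The bond to ask about at the outset is B5-H5, the one that breaks at the atom bearing them. Then comes H5-C3, the bond that forms at the other end of the moving hydrogen. How long is each of these in the two members, how far has each come, and how evenly do they change? The two members are about the same in the H5-C3 distance, the B5-H5 distance, the mean share of their change in bond order that the two forming and breaking bonds have made and the synchronicity, all at the transition state.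

Where on the path do the two saddle points stand? Placed between reactant and product, the transition state is early in both members.

Where does each step end? In both products C3 has become a methyl group on N7, and B5 has three neighbours: N7 and the two rings. For the furan-bearing product the calculation finds a reaction energy for the 2-furyl member of -29.3 kcal/mol in electronic energy between the reactant and the product, each at its lowest located minimum at ωB97M-V/def2-TZVP//B3LYP-D3(BJ)/def2-SVP in the gas phase. Beside it stands a reaction energy for the cyclopropyl member of -30.3 kcal/mol in electronic energy between the reactant and the product, each at its lowest located minimum at ωB97M-V/def2-TZVP//B3LYP-D3(BJ)/def2-SVP in the gas phase.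

One comparison remains, made on the energies that come with the geometries themselves: the barrier in electronic energy above the reactant at its lowest located minimum at B3LYP-D3(BJ)/def2-SVP in the gas phase for the cyclopropyl member, 28.7 kcal/mol, is lower than that for the 2-furyl member, 33.0 kcal/mol.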